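The drawn structures come before any claim: `C=C([C@H]1[C@H](c2cc(ccc2O1)C(=O)C)[OH:1])CO[C@H]1[C@@H]([C@H]([C@@H]([C@@H](CO)O1)O)O)O.c1n(C)c[n+:6](c1)[C:4](=O)C.C(C(=O)[O-:5])(C)C>>[C@@H]1(O)[C@H]([C@@H](O[C@@H]([C@H]1O)CO)OCC([C@H]1[C@@H]([O:1][C:4](=O)C)c2c(O1)ccc(C(=O)C)c2)=C)O.[OH:5]C(C(C)C)=O.c1n(C)c[n:6]c1`. What happens here is an acyl transfer from an acyl imidazolium ion to an alcohol, with a carboxylate taking the proton. What exactly is drawn? In the substrate, O1 is a hydroxyl oxygen and carries H1. In the acetyl methylimidazolium, C4 is the acetyl carbon, bound to N6 of the positively charged ring. O5 is an oxygen of the isobutyrate, which bears the negative charge. Between the two sides, O1-C4 and H1-O5 form, while C4-N6 and O1-H1 break.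

What could be said from these structures alone? The forecaster had the structures, the bonds that change, the method and what was asked, but no number. The forecaster expected a tightly bound ion pair. It reasoned that the cationic ring would make C4 strongly electrophilic. The forecaster argued that the loss of charge would give a large driving force, so the barrier should be fairly low. It also argued that some cost would remain since the carbonyl would have to pyramidalise and the ion pair would have to reorganise. For the transition state the forecaster pictured a tetrahedral arrangement at C4. It reasoned that such an adduct would have almost no lifetime, so C4-N6 should be stretched beyond its normal length. The forecaster expected O1-C4 to stay long compared with a finished ester bond because it thought the attack would set the barrier.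

Each of these claims needs a number, and each number needs a stated origin. The source of structures and energies is the neural network potential OrbMol v2. The potential was fitted to ωB97M-V with def2-TZVPD. A small network taught on related steps at the potential's target DFT level corrected the electronic energies. The setting has to be fixed as well: numbers mean gas-phase electronic energy, measured from the minimum at the start of the path; at the start of the path the molecules form a single complex.

How high does the barrier lie? The computation shows an activation barrier of 8.3 kcal/mol. The blind guess of 11.0 kcal/mol for the barrier proved 2.7 kcal/mol too high. And what is the energy balance of the step? It comes to an energy change of -17.5 kcal/mol, from the first minimum to the last, where the products remain together as one complex. One arrangement and conformer of the partners was followed, and a lower one is not ruled out.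

Now the geometry. How long is O1-C4 in the ester? The optimised structure shows an O1-C4 separation of 1.37 Å at the path's product end. The transition state has O1-C4 measuring 1.97 Å in the transition state; the forecast of 1.75 Å for O1-C4 ended up 0.22 Å too short.

Where does H1 stand between O1 and O5? The reactant shows an O1-H1 distance of 1.00 Å in the path's first minimum. The transition state shows O1-H1 of length 1.21 Å at the transition state beside H1-O5 at 1.20 Å at the saddle point. The product shows H1-O5 at 0.98 Å at the path's product end.

Distances alone leave open how much bonding each contact carries, and a second measure is needed. The bond orders are Wiberg values, by GFN2-xTB. The computed values are a bond order of 0.31 for O1-C4 in the transition structure, a bond order of 0.39 for O1-H1 and a bond order of 0.44 for H1-O5.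

That leaves the bond to the ring nitrogen, C4-N6. Its value on the same measure is a bond order of 0.84 for C4-N6. What do the distances say? The reactant has C4-N6 at 1.45 Å at the reactant end of the path. The transition state has C4-N6 of length 1.50 Å at the saddle point; the guess of 1.65 Å for C4-N6 proved 0.15 Å too long. Zero-point energy is not part of the electronic energies, while a hydrogen moves in this step. A hydrogen bond that is not drawn joins a hydroxyl hydrogen that stays on its atom to an oxygen (two bonds from O5) at all three points. At the end of this path the imidazole has left the carbon; a shallow tetrahedral adduct on the way is not ruled out at the reference level.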